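Both reactions open the same four-membered ring, and both start with a phenyl group on the ring carbon next to sulfur. One bond breaks, and an open chain results, with the phenyl group at one end and sulfur at the other. For the 3-fluorophenyl member the step is drawn as `Fc1cccc([C@@H:2]2[CH:4]=[CH:8][S:5]2)c1>>Fc1cccc(/[CH:2]=[CH:4]/[CH:8]=[S:5])c1`, and for the 4-fluorophenyl member as `Fc1ccc([C@H:2]2[CH:4]=[CH:8][S:5]2)cc1>>Fc1ccc(/[CH:2]=[CH:4]/[CH:8]=[S:5])cc1`. In each, S5-C2 breaks. C4-C2 rises to a double bond, S5-C8 rises to a double bond, and C8-C4 drops to a single bond.

The one change is the place of the fluorine on the phenyl group. That group sits on C2, an atom at one end of the breaking bond, and the fluorine stands on the phenyl ring, outside the ring that opens. What has to be known before anything can be claimed for this change? Does the barrier respond to it at all? If so, does anything at the transition state differ, and does the end of the step?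

Energies are needed for the opening question. What follows is electronic energy at ωB97M-V/def2-TZVP on geometries from B3LYP-D3(BJ)/def2-SVP in the gas phase, with each barrier counted from the reactant at its lowest located minimum, wherever nothing else is named. For the two barriers, from the 4-fluorophenyl member to the 3-fluorophenyl member the barrier in electronic energy above the reactant at its lowest located minimum at ωB97M-V/def2-TZVP//B3LYP-D3(BJ)/def2-SVP in the gas phase goes up by 1.2 kcal/mol, from 21.6 kcal/mol to 22.8 kcal/mol.

A barrier is one number, and the saddle point behind it has atoms that need looking at. The charges are IAO charges and the bond orders are of Wiberg's kind, in the IAO basis, at B3LYP-D3(BJ)/def2-SVP. Where on the path does the saddle point stand in each member? The transition state is central in both members. The bond to ask about next is S5-C2, the one that ends on the carbon carrying the group. How far has it come, and what charge sits on its two atoms? The two members are about the same in the share of its change in bond order that S5-C2 has made, the charge on S5 and the charge on C2, all at the transition state.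

And how does the step end? The reaction energy in electronic energy between the reactant and the product, each at its lowest located minimum at ωB97M-V/def2-TZVP//B3LYP-D3(BJ)/def2-SVP in the gas phase for the 4-fluorophenyl member, -7.1 kcal/mol, and that for the 3-fluorophenyl member, -6.6 kcal/mol, are about the same.

One check remains: how far does the effect on the barrier hang on the level of theory? The barrier in electronic energy above the reactant at its lowest located minimum at B3LYP-D3(BJ)/def2-SVP in the gas phase for the 4-fluorophenyl member, 14.0 kcal/mol, is lower than that for the 3-fluorophenyl member, 15.1 kcal/mol.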